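`O=[N+]([O-])/[CH:1]=[CH:5]/[CH:7]=[CH2:2].O=C(C(F)(F)F)[C:6]1=[CH:8]CCC1`

Let us start with what the drawings give us. In the open chain, C1 carries the nitro group, its neighbour C5 carries one hydrogen, and C2 at the other end of the chain is a methylene end. In the second molecule, C6 carries the trifluoroacetyl group and belongs to a five-membered ring, and C8, its partner in the ring double bond, carries one hydrogen.

We write the whole step on the board: `O=[N+]([O-])/[CH:1]=[CH:5]/[CH:7]=[CH2:2].O=C(C(F)(F)F)[C:6]1=[CH:8]CCC1>>O=C(C(F)(F)F)[C@@:6]12CCC[C@@H:8]1[C@H:1]([N+](=O)[O-])[CH:5]=[CH:7][CH2:2]2`

As drawn, from left to right, this step is a Diels-Alder reaction. The ring that holds the reacting double bond sits under the diene's two inner atoms, and the group on that ring's reacting carbon points away from them.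

Reading across the arrow, we see C2-C6 form and C1-C8 form, and a new six-membered ring closes, fused to the five-membered ring. C5-C1 drops to a single bond, C2-C7 drops to a single bond, C6-C8 drops to a single bond, and C7-C5 rises to a double bond.

Between the two sides lies a saddle point, where the reacting atoms form a ring of six atoms. Its carbonyl group on C6 is s-cis, with the oxygen on the same side of its bond to C6 as the double bond C6-C8. We have this saddle point and the minima on both sides as optimised at B3LYP-D3(BJ)/def2-SVP. The levels M06-2X/6-311+G(d,p) and PBE0-D3(BJ)/def2-TZVP are single points on those geometries.

So we have questions for the board. What does each move away from the geometry's own level do to the barrier? How high is the barrier at each of the three levels? And what is the energy of the whole step?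

Energies are given in electronic energy at B3LYP-D3(BJ)/def2-SVP in the gas phase and a barrier is counted from the separated molecules, unless something else is named. We take the single points in the order we just wrote them. From B3LYP-D3(BJ)/def2-SVP to M06-2X/6-311+G(d,p)//B3LYP-D3(BJ)/def2-SVP the barrier, counted from the separated molecules, rises by 4.9 kcal/mol; both barriers are in electronic energy in the gas phase. Next on our list, from B3LYP-D3(BJ)/def2-SVP to PBE0-D3(BJ)/def2-TZVP//B3LYP-D3(BJ)/def2-SVP the barrier, counted from the separated molecules, rises by 4.2 kcal/mol; both barriers are in electronic energy in the gas phase.

Now we come to the barriers themselves, in that same order of levels. Level after level on the same structures (the saddle point and the minima on both sides, from B3LYP-D3(BJ)/def2-SVP), the barrier in electronic energy above the separated molecules in the gas phase reads 9.0 kcal/mol at B3LYP-D3(BJ)/def2-SVP, 13.9 kcal/mol at M06-2X/6-311+G(d,p) and 13.2 kcal/mol at PBE0-D3(BJ)/def2-TZVP.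

That leaves the step as a whole, from the two molecules on the left to the fused product on the right. At the geometry's own end of our list we write down a reaction energy that comes to -39.4 kcal/mol in electronic energy between the separate, relaxed molecules of the two sides at B3LYP-D3(BJ)/def2-SVP in the gas phase. The first single point gives a reaction energy that comes to -42.1 kcal/mol in electronic energy between the separate, relaxed molecules of the two sides at M06-2X/6-311+G(d,p)//B3LYP-D3(BJ)/def2-SVP in the gas phase. The second single point gives a reaction energy that comes to -39.8 kcal/mol in electronic energy between the separate, relaxed molecules of the two sides at PBE0-D3(BJ)/def2-TZVP//B3LYP-D3(BJ)/def2-SVP in the gas phase.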